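Let us begin with what the forecaster could see, and what it could not. It had the two structures, the bonds that change, the level of theory, the medium and the question put to it. It had no number from the calculation, and that is the whole point of the exercise we set ourselves on this board.

So we write the reaction up where all of us can read it: `C[S:9]CC1CC1.CC(=O)[CH2:5][Br:2]>>CC(=O)[CH2:5][S@@+:9](C)CC1CC1.[Br-:2]`. As drawn, from left to right, this step is a bimolecular alkylation of a sulfide by an alkyl halide to a sulfonium salt. Partner A is `C[S:9]CC1CC1`, which bears S9, and partner B is `CC(=O)[CH2:5][Br:2]`, which bears Br2 and C5.

Let us read the drawing slowly. In partner A the sulfur S9 carries a methyl group and a cyclopropylmethyl arm. That arm ends in a ring of three carbons. In partner B the methylene carbon C5 stands between the carbonyl carbon and Br2. Both molecules are neutral as drawn. On the right-hand side the sulfur bears a positive formal charge and has three carbon neighbours, and the bromine has left as bromide with a negative formal charge. S9-C5 forms and C5-Br2 breaks. Those two bonds are what we have to follow.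

Now we take up the forecaster's reasoning, with nothing calculated on the board yet. The forecaster reasoned that the sulfur would attack C5 and displace bromide. It reasoned that the carbonyl group beside C5 should ease that attack. It expected C5 to be open to the incoming sulfur. The forecaster argued that a soft, polarizable sulfur should suit a soft carbon. It thought that bromide should leave readily. The forecaster expected a barrier of the kind that two neutral molecules meet on the way to an ion pair. For the lengths, the forecaster reasoned from the usual equilibrium values of the two bonds. It expected each bond to be stretched beyond that value at the transition state. The forecaster concluded that the transition state would be central, since both bonds should stand at a comparable stage of their change.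

Let us turn to the calculation, and take the shape of the path before anything else. The path has a single stage. We can anchor the two bonds at their ends of that path, where the calculation has C5-Br2 at 1.99 Å at the reactant end of the path and S9-C5 at 1.83 Å at the product end of the path.

Take the bond that forms. The optimised structure has S9-C5 at 2.45 Å at the transition state. The forecast of 2.35 Å for S9-C5 is 0.10 Å shorter than the calculated value and counts as a hit.

Now we look along the bond that breaks, where the same structure has C5-Br2 at 2.46 Å. The forecast of 2.45 Å for C5-Br2 is 0.01 Å shorter than the calculated value and counts as a hit. Across the three reacting atoms we read an angle S9-C5-Br2 of 176° at the transition state.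

Lengths are one measure, and we want a second one for how far each bond has come. By bond order is meant the Wiberg bond order in the IAO basis, by charge the IAO charge, at B3LYP-D3(BJ)/ma-def2-SVP (with p functions on hydrogen). The computed structure carries S9-C5 with a bond order of 0.39 at the transition state and C5-Br2 with a bond order of 0.46. S9-C5 has made 40% of its change in bond order, and C5-Br2 has made 52% of its change in bond order. On average the two forming and breaking bonds stand at 46% of their change in bond order.

That brings us to the look of the transition state as a whole. The blind forecast that the transition state would be central holds: this is a central transition state.

Where has the charge gone? We set S9 with a charge of 0.04 e at the reactant end of the path beside S9 with a charge of 0.31 e at the transition state. The carbon under attack shows C5 with a charge of -0.30 e at the reactant end of the path and C5 with a charge of -0.22 e at the transition state. The bromine shows Br2 with a charge of -0.09 e at the reactant end of the path and Br2 with a charge of -0.53 e at the transition state. Counted over whole molecules, partner A has given up 0.40 e of charge at the transition state, and partner B has taken up 0.40 e of charge at the transition state.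

We are ready for energies, and we fix the convention for them. Energies are given in electronic energy at ωB97M-V/def2-TZVP//B3LYP-D3(BJ)/ma-def2-SVP (with p functions on hydrogen) in a conductor-like polarizable continuum model of acetonitrile, unless something else is named, and a barrier is counted from the separated molecules; the geometries were optimised in that medium too.

Which pair of frontier orbitals stands closer? The gap from the HOMO of partner B to the LUMO of partner A at B3LYP-D3(BJ)/ma-def2-SVP (with p functions on hydrogen), 7.8 eV, is larger than the gap from the HOMO of partner A to the LUMO of partner B at B3LYP-D3(BJ)/ma-def2-SVP (with p functions on hydrogen), 4.3 eV.

What does it cost to bend each molecule into its shape at the saddle point? The electronic distortion energy of partner B at B3LYP-D3(BJ)/ma-def2-SVP (with p functions on hydrogen) in a conductor-like polarizable continuum model of acetonitrile, 21.0 kcal/mol, is larger than that of partner A, 0.4 kcal/mol.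

How do these terms meet the barrier? The 0.4 kcal/mol of electronic energy to distort partner A, the 21.0 kcal/mol of electronic energy to distort partner B and the electronic interaction energy of -15.8 kcal/mol between them add up to the barrier of 5.6 kcal/mol in electronic energy above the separated molecules at B3LYP-D3(BJ)/ma-def2-SVP (with p functions on hydrogen) in a conductor-like polarizable continuum model of acetonitrile.

Between the two sides of the drawing, the calculation has a reaction energy in electronic energy between the separate, relaxed molecules of the two sides at ωB97M-V/def2-TZVP//B3LYP-D3(BJ)/ma-def2-SVP (with p functions on hydrogen) in a conductor-like polarizable continuum model of acetonitrile that comes to -9.4 kcal/mol.

One height remains on our list. The calculation arrives at a barrier in electronic energy above the separated molecules at ωB97M-V/def2-TZVP//B3LYP-D3(BJ)/ma-def2-SVP (with p functions on hydrogen) in a conductor-like polarizable continuum model of acetonitrile that comes to 13.3 kcal/mol. The blind forecast of 16.0 kcal/mol for the barrier in electronic energy above the separated molecules at ωB97M-V/def2-TZVP//B3LYP-D3(BJ)/ma-def2-SVP (with p functions on hydrogen) in a conductor-like polarizable continuum model of acetonitrile lies 2.7 kcal/mol over the calculated value.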